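The case under discussion is drawn as `C1(=NN(C(=O)C)[C@H](C1)c1[c:1]([O-:2])c(cc(c1)Cl)Cl)c1ccc(Cl)cc1.C[CH2:6][Br:8]>>[c:1]1(c([C@H]2CC(=NN2C(C)=O)c2ccc(Cl)cc2)cc(Cl)cc1Cl)[O:2][CH2:6]C.[Br-:8]`. In the substrate the oxygen O2 bears the formal negative charge and is bonded to the aromatic carbon C1. Each of the two ring neighbours of C1 carries a substituent: one a chlorine, the other a five-membered ring with two adjacent nitrogens. That ring holds an acetyl group on one nitrogen and a chlorophenyl group on the carbon of its carbon-nitrogen double bond. A second chlorine stands opposite C1 in the benzene ring. In the bromoethane the reacting carbon C6 is a methylene carbon, bonded to a methyl group, two hydrogens and Br8.

Comparing the two sides of the drawing, O2-C6 forms and C6-Br8 breaks. The change drawn is an SN2 attack on an alkyl halide by an aryloxide.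

One bond forms and one breaks at the same carbon, and this raises the question of what the transition state looks like. How long are the two bonds there? As references, the bromoethane has a C6-Br8 length of 1.98 Å at the reactant end, and the product has O2-C6 of length 1.45 Å at the path's end. The saddle point shows O2-C6 measuring 2.08 Å and C6-Br8 at 2.46 Å at the saddle.

What are the bond orders of these two bonds? In what comes next, GFN2-xTB provided the Wiberg bond orders and the charges. The same structure has O2-C6 with a bond order of 0.28 at the transition state and C6-Br8 with a bond order of 0.53. The bond between the oxygen and the aromatic carbon is drawn single on both sides, and the calculation assigns C1-O2 with a bond order of 1.33.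

The negative charge is drawn on the substrate on one side and on the bromide on the other. Which partner gives up charge at the transition state? The substrate has given up charge at the saddle point, and the bromoethane has taken up charge at the saddle point.

There remains the energy: how high does the barrier lie, and where does the step finish? Here, the measure is gas-phase free energy (low modes treated after Grimme, 298 K, 1 atm), from the isolated molecules, unless said otherwise. Both geometries and energies are those of a neural network potential, OrbMol v2. This step has a barrier that comes to 16.8 kcal/mol. For the step as a whole, the computation returns a reaction energy of 5.0 kcal/mol between the separate, relaxed molecules of both sides. The path was traced from one initial conformer. The potential imitates ωB97M-V with def2-TZVPD. The uphill reaction energy belongs to the gas phase, where nothing solvates the small halide ion; in a polar solvent such an alkylation as a rule runs downhill.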